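`O=[C:6]1[CH2:7][C@H:4](c2ncco2)[O:5]1`

A: Two bonds have to break, C7-C6 and C4-O5. C7-C4 rises to a double bond, and O5-C6 rises to a double bond. The reactant `O=[C:6]1[CH2:7][C@H:4](c2ncco2)[O:5]1` is a four-membered lactone ring with an oxazole ring on one of its carbons. C6 and O5 leave as `O=C=O`. C4 keeps its bond to the oxazole ring, C7 becomes the methylene end, and the second product is `C=Cc1ncco1`.

B: So there is one step and one saddle point. How high is it, and what exactly do you mean by its height? Does the number stay put when the kind of energy changes? And when the level changes on the same geometries?

A: Let us fix the convention. Barriers are counted from the reactant at its lowest located minimum; unless something else is named they are given in electronic energy, in the gas phase, at ωB97M-V/def2-TZVP//B3LYP-D3(BJ)/def2-SVP. On that footing the step carries a barrier in electronic energy above the reactant at its lowest located minimum at ωB97M-V/def2-TZVP//B3LYP-D3(BJ)/def2-SVP in the gas phase that comes to 41.4 kcal/mol.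

B: That is the bare electronic energy. What happens with zero-point energy?

A: The step then has a barrier in electronic energy with zero-point energy above the reactant at its lowest located minimum at ωB97M-V/def2-TZVP//B3LYP-D3(BJ)/def2-SVP in the gas phase that comes to 38.8 kcal/mol.

B: Enthalpy next?

A: The saddle point carries a barrier in enthalpy above the reactant at its lowest located minimum at ωB97M-V/def2-TZVP//B3LYP-D3(BJ)/def2-SVP in the gas phase that comes to 39.1 kcal/mol.

B: And free energy? Is the free energy of activation the gap between the saddle point and the reactant that enters the rate constant of the step?

A: It is. The step comes out with a barrier in free energy (harmonic, 1 atm) above the reactant at its lowest located minimum at ωB97M-V/def2-TZVP//B3LYP-D3(BJ)/def2-SVP in the gas phase that comes to 38.6 kcal/mol.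

B: What happens when the low modes are handled differently?

A: The calculation arrives at a barrier in free energy (low modes after Grimme, 1 atm) above the reactant at its lowest located minimum at ωB97M-V/def2-TZVP//B3LYP-D3(BJ)/def2-SVP in the gas phase that comes to 38.5 kcal/mol.

B: Now the standard state.

A: One treatment of the modes gives a barrier in free energy (harmonic, 1 M) above the reactant at its lowest located minimum at ωB97M-V/def2-TZVP//B3LYP-D3(BJ)/def2-SVP in the gas phase that comes to 38.6 kcal/mol. The other gives a barrier in free energy (low modes after Grimme, 1 M) above the reactant at its lowest located minimum at ωB97M-V/def2-TZVP//B3LYP-D3(BJ)/def2-SVP in the gas phase that comes to 38.5 kcal/mol.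

B: Keep the geometries and change the level. What then?

A: Keeping the structures of the saddle point and of the minima on both sides as B3LYP-D3(BJ)/def2-SVP gave them, the barrier in electronic energy above the reactant at its lowest located minimum in the gas phase is 32.4 kcal/mol at B3LYP-D3(BJ)/def2-SVP, 32.8 kcal/mol at B3LYP/6-31G(d), 41.2 kcal/mol at M06-2X/6-311+G(d,p), 42.1 kcal/mol at ωB97X-D/def2-SVP and 41.4 kcal/mol at ωB97M-V/def2-TZVP.

B: Set each one against the level that produced the geometries. Begin with the older hybrid and the small split-valence basis.

A: In electronic energy in the gas phase, the change from B3LYP-D3(BJ)/def2-SVP to B3LYP/6-31G(d)//B3LYP-D3(BJ)/def2-SVP moves the barrier, counted from the reactant at its lowest located minimum, by 0.3 kcal/mol, which counts as about the same (this shift includes the effect of dropping the dispersion correction).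

B: And the next one?

A: In electronic energy in the gas phase, the change from B3LYP-D3(BJ)/def2-SVP to M06-2X/6-311+G(d,p)//B3LYP-D3(BJ)/def2-SVP raises the barrier, counted from the reactant at its lowest located minimum, by 8.8 kcal/mol.

B: The last comparison?

A: In electronic energy in the gas phase, the change from B3LYP-D3(BJ)/def2-SVP to ωB97X-D/def2-SVP//B3LYP-D3(BJ)/def2-SVP raises the barrier, counted from the reactant at its lowest located minimum, by 9.6 kcal/mol.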